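`C=CC[N:3]=[N+:8]=[N-:1].COC[C:4]#[CH:2]`

What does exchanging the group on N3 of an organic azide, allyl for 4-fluorophenyl, do to its cycloaddition with an alkyne?

Both reactions take the same alkyne, `C#CCOC`, and an azide. For the allyl member the reaction is drawn as `C=CC[N:3]=[N+:8]=[N-:1].COC[C:4]#[CH:2]>>C=CC[n:3]1[n:8][n:1][cH:2][c:4]1COC`. In each member N3-C4 forms and N1-C2 forms, and the reacting atoms form a ring of five atoms at the transition state. The product ring holds N3, N8, N1, C2 and C4. C2 carries the hydrogen of the alkyne and C4 carries the methoxymethyl group, so in both products the group on N3 stands beside the ring carbon that bears the methoxymethyl group.

The one change is the group on N3: allyl in `C=CC[N:3]=[N+:8]=[N-:1]`, 4-fluorophenyl in `[N-:1]=[N+:8]=[N:3]c1ccc(F)cc1`. N3 takes on a new bond in this step, so the change sits directly on a reacting atom.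

Three questions are open. How high is the barrier in each member? How far has each new bond come at the transition state? Where does each reaction end?

For the energies, here the level is ωB97M-V/def2-TZVP//B3LYP-D3(BJ)/def2-SVP in the gas phase, energies are told in electronic energy and a barrier is measured from the separated molecules, save where something else is named. In the calculation, from the 4-fluorophenyl member to the allyl member the barrier in electronic energy above the separated molecules at ωB97M-V/def2-TZVP//B3LYP-D3(BJ)/def2-SVP in the gas phase goes down by 1.1 kcal/mol, from 17.4 kcal/mol to 16.3 kcal/mol.

Now the two transition states. Charges are IAO charges and bond orders are Wiberg bond orders in the IAO basis, at B3LYP-D3(BJ)/def2-SVP. The bond to ask about is N3-C4, on the atom that carries the group; then comes N1-C2, at the other end of the azide. The two members are about the same in the share of its change in bond order that N3-C4 has made, the share of its change in bond order that N1-C2 has made, the charge on N3, the charge on N1 and the charge on C4, all at the transition state. Setting one new bond beside the other, at the transition state of the allyl member, N1-C2 and N3-C4 are about equally far along. Along the path, the transition state is early in both members.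

The remaining carbon of the alkyne has its charge too: the optimised structures carry -0.23 e on C2 at the transition state of the allyl member and -0.21 e on C2 at the transition state of the 4-fluorophenyl member.

The step ends at the product ring, and for that end point the calculation finds that the reaction energy in electronic energy between the separate, relaxed molecules of the two sides at ωB97M-V/def2-TZVP//B3LYP-D3(BJ)/def2-SVP in the gas phase for the 4-fluorophenyl member, -74.1 kcal/mol, is higher than that for the allyl member, -77.9 kcal/mol.

For a second reading of the barrier, the barrier in electronic energy above the separated molecules at B3LYP-D3(BJ)/def2-SVP in the gas phase for the 4-fluorophenyl member, 10.1 kcal/mol, and that for the allyl member, 9.3 kcal/mol, are about the same.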